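I start with what is drawn, and I take the methylsulfonyl member as my picture: `CS(=O)(=O)[N:4]=[N+:8]=[N-:7].COC(OC)[C:5]#[CH:3]>>COC(OC)[c:5]1[n:4](S(C)(=O)=O)[n:8][n:7][cH:3]1`. On the azide side, three nitrogens stand in a row: N4, N8 and N7. N4 carries the group and N7 is the terminal atom. Then the alkyne, `[CH:3]#[C:5]C(OC)OC`. C3 carries a hydrogen, and C5 carries a carbon with two methoxy groups. That carbon sits directly on a reacting atom, and it is the same in all four members. I fix that and move on.

Now the bonds. Two bonds form: N4-C5 and N7-C3. N4, N8, N7, C3 and C5 then make up one ring of five atoms in `COC(OC)[c:5]1[cH:3][n:7][n:8][n:4]1S(C)(=O)=O`. N4 ends up bonded to C5, so the group on N4 stands on a ring nitrogen next to the carbon that carries the dimethoxymethyl group. All four members pair their atoms this same way. I am sure of that much from the drawings alone.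

What differs is the group on N4, so the change sits directly on a reacting atom. In `CS(=O)(=O)[N:4]=[N+:8]=[N-:7]`, N4 is bonded to sulfur, and that sulfur carries two oxygens and a methyl group. In the other three, N4 is bonded to carbon. `C=CC[N:4]=[N+:8]=[N-:7]` has a methylene on N4, and then a carbon-carbon double bond. `COC[N:4]=[N+:8]=[N-:7]` also has a methylene on N4, and then an oxygen with a methyl group. `C=C[N:4]=[N+:8]=[N-:7]` has the carbon-carbon double bond directly on N4.

That gives me three groups as drawn: sulfur on N4 in the methylsulfonyl member, a methylene on N4 in the allyl and methoxymethyl members, and a double-bond carbon on N4 in the vinyl member.

The drawings stop there, so I put the rest as questions. How high is the barrier in each member? Which other quantity changes from member to member along with it? I will take those quantities one at a time.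

Now I need energies. Energies are given in electronic energy at ωB97M-V/def2-TZVP//B3LYP-D3(BJ)/def2-SVP in the gas phase and a barrier is counted from the separated molecules, unless something else is named. I take all four barriers at once, in rising order of the barrier in electronic energy above the separated molecules at ωB97M-V/def2-TZVP//B3LYP-D3(BJ)/def2-SVP in the gas phase: the allyl member, 14.8 kcal/mol; the methoxymethyl member, 16.6 kcal/mol, and the methylsulfonyl member, 16.7 kcal/mol, and the vinyl member, 17.3 kcal/mol, about the same. The spread across the members comes to a range of 2.5 kcal/mol between the lowest and the highest value of the barrier in electronic energy above the separated molecules at ωB97M-V/def2-TZVP//B3LYP-D3(BJ)/def2-SVP in the gas phase in the series.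

The reaction energy is my next quantity. How much energy does each ring closure give? For the four closures, in rising order of the reaction energy in electronic energy between the separate, relaxed molecules of the two sides at ωB97M-V/def2-TZVP//B3LYP-D3(BJ)/def2-SVP in the gas phase: the allyl member, -80.2 kcal/mol; the methoxymethyl member, -77.0 kcal/mol; the vinyl member, -75.3 kcal/mol; the methylsulfonyl member, -68.2 kcal/mol.

Next, a length. I pick one of the two new bonds. How long is N7-C3 at the transition state in each member? In rising order of the length of N7-C3 at the transition state: the methylsulfonyl member, 2.14 Å, and the vinyl member, 2.15 Å, and the methoxymethyl member, 2.16 Å, about the same; the allyl member, 2.20 Å.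

Then the bond orders. The bond orders are of Wiberg's kind, in the IAO basis, at B3LYP-D3(BJ)/def2-SVP. How far along the path does each member stand at its saddle point? The transition state is early in all four members. I look at the methoxymethyl and vinyl members as a pair: on average the two forming bonds stand at 22% of their change in bond order at the transition state of the methoxymethyl member, and on average the two forming bonds stand at 22% of their change in bond order at the transition state of the vinyl member.

How evenly do the two new bonds change? With sulfur on N4, the calculation has a synchronicity of 0.92 at the transition state of the methylsulfonyl member, and for the double-bond carbon on N4 it has a synchronicity of 0.94 at the transition state of the vinyl member. The two members with a methylene on N4 come with a synchronicity of 0.96 at the transition state of the methoxymethyl member and a synchronicity of 1.00 at the transition state of the allyl member.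

I finish by taking the two new bonds one at a time, in two members from different groups. I begin with sulfur on N4. N4-C5 has covered 21% of the way to its product bond order at the transition state of the methylsulfonyl member, and N7-C3 has covered 24% of the way to its product bond order. At the transition state of the methylsulfonyl member, N7-C3 and N4-C5 are about equally far along. Then I go to a methylene on N4. N4-C5 has covered 22% of the way to its product bond order at the transition state of the allyl member, and N7-C3 has covered 21% of the way to its product bond order. At the transition state of the allyl member, N4-C5 and N7-C3 are about equally far along.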